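Student: For `C/[C:8](=[N:3]/O)[CH2:1][O:4][CH3:6]>>C[C:8]([N:3](O)[CH2:6][OH:4])=[CH2:1]`, which changes first along the path, O4-C1 or C6-N3, and how high is the barrier?

Tutor: Let us read the structures before we reach for any numbers. On the left, C8 carries a methyl group, a double bond to N3 and the methylene carbon C1. N3 bears a hydroxyl group, and that group stays on N3 throughout. C1 is joined to O4, and O4 to the methyl carbon C6, which holds H6. On the right, C6 sits on N3 and still carries O4, while O4 now holds the former H6. Two bonds form, C6-N3 and O4-H6. Two break, C6-H6 and O4-C1. C1-C8 rises to a double bond and C8-N3 drops to a single bond. At the transition state, C6, N3, C8, C1, O4 and H6 form a ring of six atoms.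

What does that ring look like? The saddle point has 2.42 Å for C6-N3 and 1.16 Å for O4-H6 and 1.35 Å for C6-H6 and 2.13 Å for O4-C1 at the transition state. For the two bonds that break, the starting values are C6-H6 at 1.10 Å at the reactant end of the path and O4-C1 at 1.41 Å. The two bonds that form finish with C6-N3 at 1.45 Å at the product end of the path and O4-H6 at 0.97 Å.

How far has each bond come? Bond orders are Wiberg bond orders in the IAO basis and charges are IAO charges. Among the forming pair, C6-N3 stands at 28% of its change in bond order at the transition state, and O4-H6 stands at 53% of its change in bond order. Among the breaking pair, C6-H6 stands at 61% of its change in bond order, and O4-C1 stands at 68% of its change in bond order. On average the four forming and breaking bonds stand at 52% of their change in bond order, and this is a central transition state.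

And the pair C1-C8 and C8-N3? The saddle point shows a C1-C8 bond order of 1.39 at the transition state and a C8-N3 bond order of 1.47.

What charge does H6 carry as it crosses from C6 to O4? The calculation has H6 with a charge of 0.14 e at the reactant end of the path and H6 with a charge of 0.33 e at the transition state. What of C1, the atom parting from O4? Here we find C1 with a charge of -0.07 e at the reactant end of the path and C1 with a charge of -0.26 e at the transition state.

Now your first question. Along the path O4-C1 changes before C6-N3. Do the changes fall into separate stages? The path has a single stage.

That leaves the energy. Barriers are counted from the minimum at the reactant end of the path; unless something else is named they are given in electronic energy, in the gas phase, at B3LYP-D3(BJ)/def2-SVP. For the climb, the calculation gives a 98.6 kcal/mol barrier in electronic energy above the minimum at the reactant end of the path at B3LYP-D3(BJ)/def2-SVP in the gas phase. Where does the step end? Computed, it closes with a reaction energy of 3.0 kcal/mol in electronic energy between the minima at the two ends of the path at B3LYP-D3(BJ)/def2-SVP in the gas phase.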